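`C[S@@:2]([CH2:3][CH:7]=[CH2:6])=[O:8]`

Sulfur S2 carries a methyl group, the oxygen O8 and the methylene carbon C3. C3 is bonded to the methine carbon C7, and C7 to the terminal methylene carbon C6, as drawn in `C[S@@:2]([CH2:3][CH:7]=[CH2:6])=[O:8]>>C[S:2][O:8][CH2:6][CH:7]=[CH2:3]`. The step drawn here, read from left to right, is a [2,3]-sigmatropic rearrangement of an allylic sulfoxide or selenoxide (the Mislow-Evans type). The reactant is allyl methyl sulfoxide, with S2 drawn as a stereocentre and doubly bonded to O8. The product is allyl methanesulfenate, a sulfenate ester in which S2 holds the methyl group and a single bond to O8. The bond new on the product side is C6-O8, and the bond gone is C3-S2. S2-O8 drops to a single bond. C6-C7 drops to a single bond as well, and C7-C3 rises to a double bond. In the product, C6 is a methylene carbon bearing O8, and C3 is the terminal methylene carbon of the new alkene. The energies are electronic, in the gas phase; each reaction energy is taken between the reactant and the product, each at its lowest located minimum; the two levels differ in how the energy is computed, not in the structures: the geometries are those of B3LYP-D3(BJ)/def2-SVP. This step's reaction energy reads -9.1 kcal/mol at B3LYP-D3(BJ)/def2-SVP and 1.9 kcal/mol at ωB97M-V/def2-TZVP: the reaction energy shifts by +11.0 kcal/mol; so the reaction energy changes sign with the level. Over 139 counted steps of this class, the same change of level shifts the reaction energy by +8.8 kcal/mol in the median, by +2.1 kcal/mol to +10.7 kcal/mol in eight of ten; among those counted, this step lies over that span. For a further step in this class, the class's rule gives that step's reaction energy at ωB97M-V/def2-TZVP as the one at B3LYP-D3(BJ)/def2-SVP plus 8.8 kcal/mol, usually to within 6.7 kcal/mol, that span's farthest reach from its median; the margin tells how well the one level can stand in for the other in this class, not how accurate either is. Worked on this step, -9.1 kcal/mol plus 8.8 kcal/mol makes -0.3 kcal/mol; the value computed at ωB97M-V/def2-TZVP is 1.9 kcal/mol; the difference, 2.2 kcal/mol, is inside the margin; since the margin is the span's longer side, a step beyond the end nearer the median can still lie inside it.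

How often such an estimate holds was counted on some computed cases of the class; for further cases it may hold less often.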